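Notes on one swap, to reread later. The methyl member as drawn: `COC(=O)C[N+:1](=[CH2:8])[O-:7].C[CH:3]=[CH2:4]>>COC(=O)C[N:1]1[CH2:8][CH2:4][C@@H:3](C)[O:7]1`. The methoxy member as drawn: `COC(=O)C[N+:1](=[CH2:8])[O-:7].CO[CH:3]=[CH2:4]>>COC(=O)C[N:1]1[CH2:8][CH2:4][C@H:3](OC)[O:7]1`.

The dipole is the same in both, `[CH2:8]=[N+:1]([O-:7])CC(=O)OC`, with a formal plus on N1 and a formal minus on O7. C8 is a methylene end. The ester group sits further off, one methylene away from N1, and stays untouched. On the alkene side, C4 is a methylene end too, and C3 carries the one group that varies. In the methoxy member the atom attached to C3 is an oxygen; in the methyl member it is a carbon. C3 gains a bond to O7 and C4 gains a bond to C8, so the change sits right on an atom that gains a bond. Two bonds form, C8-C4 and O7-C3, and a ring of five atoms closes: N1, C8, C4, C3, O7. C8-N1 and C4-C3 drop to single bonds. In the product, C3 bears O7 and the varied group.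

Open questions. What does the swap on C3 do to the barrier? How long is each new bond at the transition state in the two members? What charge sits on the atoms that are bonding? Where does each reaction end?

Setting for the energies: the setting, unless another is named: electronic energy, ωB97M-V/def2-TZVP//B3LYP-D3(BJ)/def2-SVP, the gas phase, with a barrier measured from the separated molecules. For the barrier, the calculation has this: going from the methoxy member to the methyl member raises the barrier in electronic energy above the separated molecules at ωB97M-V/def2-TZVP//B3LYP-D3(BJ)/def2-SVP in the gas phase by 3.1 kcal/mol, from 9.0 kcal/mol to 12.1 kcal/mol.

On to the transition states, with one note on terms: the charges are IAO charges and the bond orders are of Wiberg's kind, in the IAO basis, at B3LYP-D3(BJ)/def2-SVP. The calculation has the reacting atoms in a ring of five atoms and the shape endo in each member. As for position on the path, the transition state is early in both members.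

The varied group stands on C3. The bond to ask about next is O7-C3, the one that reaches that carbon. How long is it in each member? Here O7-C3 at the transition state of the methyl member, 2.19 Å, is shorter than that bond at the transition state of the methoxy member, 2.27 Å. C4 is the neighbour of the substituted carbon, and the new bond from C4 is the other one to check. For that bond, C8-C4 at the transition state of the methoxy member, 2.14 Å, is shorter than that bond at the transition state of the methyl member, 2.19 Å.

Now the charges, starting at the carbon that carries the group. On this atom, the charge on C3 at the transition state of the methoxy member, 0.11 e, is more positive than that at the transition state of the methyl member, -0.06 e. At the oxygen that bonds to it, the charge on O7 at the transition state of the methoxy member, -0.50 e, is more negative than that at the transition state of the methyl member, -0.46 e. For the other pair of bonding atoms, the two members are about the same in the charge on C8 and the charge on C4, all at the transition state.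

Where does each reaction end? The computed end points say that the reaction energy in electronic energy between the separate, relaxed molecules of the two sides at ωB97M-V/def2-TZVP//B3LYP-D3(BJ)/def2-SVP in the gas phase for the methoxy member, -42.5 kcal/mol, is lower than that for the methyl member, -38.3 kcal/mol. A second view of the two barriers comes from the geometry calculation: the barrier in electronic energy above the separated molecules at B3LYP-D3(BJ)/def2-SVP in the gas phase for the methyl member, 6.5 kcal/mol, is higher than that for the methoxy member, 1.6 kcal/mol.

Does the O7-C3 distance at the transition state go along with the barrier in this pair?

In this pair the lower barrier in electronic energy above the separated molecules at ωB97M-V/def2-TZVP//B3LYP-D3(BJ)/def2-SVP in the gas phase goes with the longer O7-C3 distance at the transition state.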